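`[CH:4]#[N+:2][CH2-:7].FC(F)(F)[C:6]1=[CH:8]CCCC1`

What does the drawing itself show, and what does it leave open? Start with the left-hand partner, a chain of three atoms. C4 carries one hydrogen and is bonded to N2, which bears the formal positive charge. C7, at the other end of the chain, is a methylene end with the formal negative charge. The right-hand partner is a six-membered ring with one double bond in it. That double bond is C6-C8. C6 carries the trifluoromethyl group, and C8 carries one hydrogen. Each of the two also has a methylene neighbour in the ring.

The whole step is drawn as `[CH:4]#[N+:2][CH2-:7].FC(F)(F)[C:6]1=[CH:8]CCCC1>>FC(F)(F)[C@:6]12CCCC[C@H:8]1[CH2:7][N:2]=[CH:4]2`. The step drawn here, read from left to right, is a 1,3-dipolar cycloaddition of a nitrile ylide to an alkene.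

Read off the two sides, C4-C6 forms and C7-C8 forms. C6-C8 drops to a single bond, and N2-C4 drops from a triple to a double bond. The new ring has five members and shares an edge with the six-membered ring. The drawing names the bonds; how and at what cost is for the calculation to say.

The setting, unless another is named: electronic energy, B3LYP-D3(BJ)/def2-SVP, the gas phase, with a barrier measured from the complex of the two partners. By bond order is meant the Wiberg bond order in the IAO basis, by charge the IAO charge.

Distrust any claim about C4-C6 and C7-C8 until the distances are given. What do the two measure partway up the climb? Once 26% of the stretch of the path in which the bonds change lies behind, the electronic energy at B3LYP-D3(BJ)/def2-SVP in the gas phase has come to 11.4 kcal/mol above the complex of the two partners; C4-C6 measures 2.45 Å (bond order 0.16), C7-C8 measures 2.55 Å (0.17).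

The atoms to watch stay C4, C6, C7 and C8. Where on this stretch does the transition state lie? 34% of the stretch of the path in which the bonds change lies before the transition state. How high does it stand? The calculation gives a barrier of 12.2 kcal/mol at B3LYP-D3(BJ)/def2-SVP in the gas phase, in electronic energy, above the complex of the two partners. The check on that figure is a barrier of 13.5 kcal/mol at ωB97M-V/def2-TZVP//B3LYP-D3(BJ)/def2-SVP in the gas phase, in electronic energy, above the complex of the two partners. Is a saddle point at that place to be called early or late? Early or late is judged here by the bond orders: on average the two forming bonds have come 26% of their way at the transition state (early under 40%, late over 60%), which makes it early; the place on the way, in per cent of the stretch, is a second measure.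

Now the two new bonds, C7-C8 and C4-C6, side by side. C7 is a methylene end and goes to C8, which carries a hydrogen; C4 carries one hydrogen and goes to C6, which carries the trifluoromethyl group. The two ends of the chain are unlike, and the two ring carbons are unlike as well. Does one of the bonds run ahead of the other? Along the path C7-C8 and C4-C6 change together. At what place on the stretch does each reach its midpoint? C7-C8 is half changed at 50% of the stretch of the path in which the bonds change, and C4-C6 is half changed at 53% of that stretch.

Back to C4-C6 and C7-C8 for one more look: what do they measure further on? Once 75% of the stretch of the path in which the bonds change lies behind, the electronic energy at B3LYP-D3(BJ)/def2-SVP in the gas phase has come to 15.6 kcal/mol below the complex of the two partners; C4-C6 measures 1.92 Å (bond order 0.75), C7-C8 measures 1.99 Å (0.81). From the point at 75% of that stretch the energy has 44.8 kcal/mol yet to fall to the minimum at the product end of the path. The step has a reaction energy of -60.4 kcal/mol at B3LYP-D3(BJ)/def2-SVP in the gas phase, in electronic energy, between the minima at the two ends of the path. With the geometries unchanged, a better level, ωB97M-V/def2-TZVP, gives this step a reaction energy of -68.3 kcal/mol.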